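Notes on the carboxyl shift, for later. The forecaster saw the structures, the bonds that change, the level, the medium and the question. It saw no energy, no length and no bond order of the calculation. The step as drawn: `C/[C:4](O)=[CH:2]\[C:3](=O)[C:8](=O)O>>C[C:4](O)([C:8](=O)O)[CH:2]=[C:3]=O`.

Reading the structures: in the reactant the carboxyl carbon C8 sits on the ketone carbon C3. C3 is joined to C2, and C2 is double-bonded to C4, which carries a hydroxyl and a methyl. In the product C8 sits on C4, and C2 and C3 belong to a ketene. C8-C4 forms and C8-C3 breaks, while C3-C2 rises to a double bond and C4-C2 drops to a single bond.

The forecaster reasoned that this is a shift of the carboxyl group across three carbons. It judged such a migration electronically disfavored, and it pictured C8 bridging C3 and C4 in a four-membered arrangement. The forecaster mistakenly thought the enol hydroxyl would ease attack of C4 on the carboxyl carbon (that hydroxyl makes C2 the nucleophilic carbon, not C4), and it expected the groups to help only in part. The forecaster reasoned that the ketene would be costly next to the conjugated enol, so the step should climb and the barrier should carry that cost. The forecaster expected both partial bonds to have similar lengths, and it reasoned that C8-C3 would be a little shorter than C8-C4 since C8 would still lean toward its original site. The forecaster concluded that symmetric bridging would give a central transition state.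

Now the calculation. The level is ωB97M-V/def2-TZVP//B3LYP-D3(BJ)/def2-SVP in the gas phase and the energies are given in electronic energy, unless something else is named; a barrier is counted from the minimum at the reactant end of the path. Keeping the structures of the saddle point and of the minima on both sides as B3LYP-D3(BJ)/def2-SVP gave them, the barrier in electronic energy above the minimum at the reactant end of the path in the gas phase is 62.2 kcal/mol at B3LYP-D3(BJ)/def2-SVP, 64.6 kcal/mol at M06-2X/def2-TZVP and 63.4 kcal/mol at ωB97M-V/def2-TZVP. The blind forecast of 45.0 kcal/mol for the barrier in electronic energy above the minimum at the reactant end of the path at ωB97M-V/def2-TZVP//B3LYP-D3(BJ)/def2-SVP in the gas phase was 18.4 kcal/mol too low. Over the whole step the calculation has a reaction energy in electronic energy between the minima at the two ends of the path at ωB97M-V/def2-TZVP//B3LYP-D3(BJ)/def2-SVP in the gas phase that comes to 3.1 kcal/mol.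

Next the geometry, where C8, C3, C2 and C4 form a ring of four atoms at the transition state. Along the breaking bond the structures show a C8-C3 distance of 1.54 Å at the reactant end of the path and a C8-C3 distance of 1.94 Å at the transition state. For this bond, the forecast of 2.05 Å for C8-C3 was 0.11 Å too long, which counts as a hit. On the forming side there is a C8-C4 distance of 2.18 Å and a C8-C4 distance of 1.53 Å at the product end of the path. The blind forecast of 2.15 Å for C8-C4 at the transition state was 0.03 Å too short, which counts as a hit.

Then the electronic side. The bond orders are of Wiberg's kind, in the IAO basis and the charges are IAO charges, at B3LYP-D3(BJ)/def2-SVP. The forming and breaking bonds carry a C8-C4 bond order of 0.28 at the transition state and a C8-C3 bond order of 0.42. Along C3-C2 and C4-C2 the calculation has a C3-C2 bond order of 1.49 and a C4-C2 bond order of 1.10. The migrating atom shows a charge of 0.49 e on C8 at the reactant end of the path and a charge of 0.35 e on C8 at the transition state. Its old partner shows a charge of 0.31 e on C3 at the reactant end of the path and a charge of 0.36 e on C3 at the transition state. Its new partner shows a charge of 0.28 e on C4 at the reactant end of the path and a charge of 0.36 e on C4 at the transition state.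

What about the course of the path? Along the path the bonds change in one stage. C8-C3 has covered 53% of the way to its product bond order at the transition state, and C8-C4 has covered 30% of the way to its product bond order. The two forming and breaking bonds have made 41% of their change in bond order on average. On the look of the saddle region, the blind forecast that the transition state would be central holds: the transition state is central.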